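The bonds to be made in `C[c:4]1[n:11][n:8][cH:1][n:6][n:5]1.CC[C:3]#[CH:10]>>CC[C:3]1=[CH:10][C@@H:1]2[N:8]=[N:11][C@@:4]1(C)[N:5]=[N:6]2` are C4-C3 and C1-C10, and no bond is drawn as breaking. The step drawn here, read from left to right, is a Diels-Alder reaction of an azine with an alkyne. In the six-membered ring of `C[c:4]1[n:11][n:8][cH:1][n:6][n:5]1`, C4 carries the methyl group and C1 carries a hydrogen, and two nitrogen atoms separate them on each side of the ring. The alkyne `[CH:10]#[C:3]CC` offers C3, with its ethyl group, and C10, with its hydrogen. In the product `CC[C:3]1=[CH:10][C@H:1]2[N:6]=[N:5][C@:4]1(C)[N:11]=[N:8]2`, C4 and C1 are bridgeheads joined by three bridges of two atoms each. C4, C3, C10, C1, N6 and N5 make up one six-membered ring of the product, and C4, C3, C10, C1, N8 and N11 make up another. C3-C10 is drawn as a triple bond in the alkyne and as a double bond in the product, where N5-N6 and N11-N8 are also drawn as double bonds and C4-N5, N6-C1, C4-N11 and N8-C1 as single bonds.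

How high is the saddle point between these two sides? How much of that number depends on the level at which it is evaluated? The saddle point and the minima on both sides were optimised at B3LYP-D3(BJ)/def2-SVP in the gas phase. Every other level here is a single point on those geometries: the atoms stay where the optimisation left them, and only the energy is evaluated anew. Unless the sentence names something else, read every energy as electronic energy at B3LYP-D3(BJ)/def2-SVP in the gas phase and every barrier as measured from the separated molecules.

The series of single points opens with B3LYP/6-31G(d): going from B3LYP-D3(BJ)/def2-SVP to B3LYP/6-31G(d)//B3LYP-D3(BJ)/def2-SVP, in electronic energy in the gas phase, raises the barrier, counted from the separated molecules, by 7.0 kcal/mol. The second level changes the basis set alone: going from B3LYP-D3(BJ)/def2-SVP to B3LYP-D3(BJ)/def2-TZVP//B3LYP-D3(BJ)/def2-SVP, in electronic energy in the gas phase, raises the barrier, counted from the separated molecules, by 2.7 kcal/mol. The third belongs to another family of functionals: going from B3LYP-D3(BJ)/def2-SVP to M06-2X/def2-TZVP//B3LYP-D3(BJ)/def2-SVP, in electronic energy in the gas phase, raises the barrier, counted from the separated molecules, by 4.1 kcal/mol. For the fourth, going from B3LYP-D3(BJ)/def2-SVP to PBE0-D3(BJ)/def2-TZVP//B3LYP-D3(BJ)/def2-SVP, in electronic energy in the gas phase, moves the barrier, counted from the separated molecules, by 0.7 kcal/mol: the two values count as about the same. The fifth closes the series: going from B3LYP-D3(BJ)/def2-SVP to ωB97X-D/def2-TZVP//B3LYP-D3(BJ)/def2-SVP, in electronic energy in the gas phase, raises the barrier, counted from the separated molecules, by 6.1 kcal/mol.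

The barriers themselves come in the same sequence of levels, opening with the geometry's own. The barrier in electronic energy above the separated molecules in the gas phase, always with the saddle point and the minima on both sides as optimised at B3LYP-D3(BJ)/def2-SVP, comes to 14.5 kcal/mol at B3LYP-D3(BJ)/def2-SVP, 21.5 kcal/mol at B3LYP/6-31G(d), 17.2 kcal/mol at B3LYP-D3(BJ)/def2-TZVP, 18.6 kcal/mol at M06-2X/def2-TZVP, 13.8 kcal/mol at PBE0-D3(BJ)/def2-TZVP and 20.6 kcal/mol at ωB97X-D/def2-TZVP.

Each level also assigns an energy to the whole step, from the two separate molecules on the left to the bicyclic product on the right. The geometry's own level opens the sequence, and the step carries a -39.9 kcal/mol reaction energy between the separate, relaxed molecules of the two sides, in electronic energy at B3LYP-D3(BJ)/def2-SVP in the gas phase. Next stand a -33.3 kcal/mol reaction energy between the separate, relaxed molecules of the two sides, in electronic energy at B3LYP/6-31G(d)//B3LYP-D3(BJ)/def2-SVP in the gas phase and a -34.5 kcal/mol reaction energy between the separate, relaxed molecules of the two sides, in electronic energy at B3LYP-D3(BJ)/def2-TZVP//B3LYP-D3(BJ)/def2-SVP in the gas phase. The third single point gives a -36.7 kcal/mol reaction energy between the separate, relaxed molecules of the two sides, in electronic energy at M06-2X/def2-TZVP//B3LYP-D3(BJ)/def2-SVP in the gas phase. The last two entries are a -44.9 kcal/mol reaction energy between the separate, relaxed molecules of the two sides, in electronic energy at PBE0-D3(BJ)/def2-TZVP//B3LYP-D3(BJ)/def2-SVP in the gas phase and a -37.7 kcal/mol reaction energy between the separate, relaxed molecules of the two sides, in electronic energy at ωB97X-D/def2-TZVP//B3LYP-D3(BJ)/def2-SVP in the gas phase.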